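Bonds to make and break in `COC(=O)O[C:3]([CH2:1][CH2:7][CH:9]=[CH2:8])=[CH2:6]>>COC(=O)O[C:3](=[CH2:1])[CH2:6][CH2:8][CH:9]=[CH2:7]`: C8-C6 forms and C7-C1 breaks. Those are the only two sigma bonds involved; the other four changes are changes of bond order along the same chain of carbons.

Walk the chain in the reactant as drawn. C6 is a terminal methylene, doubly bonded to C3. C3 carries the oxygen of the methyl carbonate group and a single bond to C1. C1 is joined to C7, C7 is joined to C9, and C9 is doubly bonded to the terminal methylene C8. So there are six carbons in a row, with a double bond at each end and C7-C1 in the middle. The two ends of the row, C6 and C8, are the atoms that have to meet.

The double bonds shift as well. At the C3 end, C3-C6 drops to a single bond and C1-C3 rises to a double bond. At the C9 end, C8-C9 drops to a single bond and C9-C7 rises to a double bond. This is a Cope rearrangement. The carbonate oxygen stays on C3 on both sides of the arrow, and C3 is now doubly bonded to the terminal methylene C1.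

Strip the labels and the product reads `C=CCCC(=C)OC(=O)OC`, the same string as the reactant `C=CCCC(=C)OC(=O)OC`. So the step turns the compound into itself, and only the labels show that anything happened.

In the optimised transition state the reacting atoms form a ring of six atoms, a boat, running C1, C3, C6, C8, C9, C7. How high does that saddle point sit?

No structure was relaxed in a solvent: each number there rests on single points at the gas-phase geometries and is set against the gas phase; energies are electronic, at B3LYP-D3(BJ)/def2-SVP, the barrier counted from the minimum at the reactant end of the path; 0.5 kcal/mol or less counts as about the same. The calculation finds a barrier of 38.9 kcal/mol in the gas phase. In the conductor-like model acetonitrile raises the barrier by 0.5 kcal/mol and toluene raises it by 0.3 kcal/mol: both count as about the same as in the gas phase. In SMD acetonitrile raises the barrier by 1.0 kcal/mol and toluene raises it by 0.9 kcal/mol. For toluene SMD leaves the barrier 0.6 kcal/mol above the conductor-like model's, the larger of the two gaps between the models. By charge is meant the IAO charge. The labelled atoms are the six carbons of the row as drawn, C6, C3, C1, C7, C9 and C8, and at them C8-C6 forms, C7-C1 breaks, C9-C7 rises to a double bond, C1-C3 rises to a double bond, C8-C9 drops to a single bond and C3-C6 drops to a single bond. Signs aside, the labelled atoms bear about as much charge at the transition state as at the reactant end of the path. Take 100 steps computed alike whose labelled atoms bear about as much charge, signs aside, at the transition state: acetonitrile in the conductor-like model lowers the barrier in 51 of them, leaves it about the same in 33 and raises it in 16; this step is among the 33 with about the same barrier; in SMD acetonitrile raises this step's barrier.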